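Look first at what sits on the two carbons of the double bond in `CC(C)[C:5]1=[CH:8]CCC1`. C5 carries the isopropyl group and a ring methylene, while C8 carries one hydrogen and a ring methylene. The double bond lies inside a five-membered ring, and three methylene groups make up the rest of that ring. The partner is the nitrile sulfide `[CH:6]#[N+:4][S-:9]`. Its end carbon C6 bears one hydrogen, N4 in the middle carries the formal plus charge, and S9 at the other end carries the formal minus charge and bears no group at all.

Each end of this partner must find a carbon of the double bond, and there are two ways to pair them. On the isopropyl-bearing carbon at carbon path, C6-C5 forms and S9-C8 forms: `[CH:6]#[N+:4][S-:9].CC(C)[C:5]1=[CH:8]CCC1>>CC(C)[C@@:5]12CCC[C@@H:8]1[S:9][N:4]=[CH:6]2`. The isopropyl-bearing carbon at sulfur path swaps the pairing, so that C6-C8 forms and S9-C5 forms: `[CH:6]#[N+:4][S-:9].CC(C)[C:5]1=[CH:8]CCC1>>CC(C)[C@@:5]12CCC[C@@H:8]1[CH:6]=[N:4][S:9]2`. The product `CC(C)[C@:5]12[CH:6]=[N:4][S:9][C@H:8]1CCC2` has C5 bonded to C6, and the product `CC(C)[C@@:5]12CCC[C@@H:8]1[CH:6]=[N:4][S:9]2` has C5 bonded to S9. In each case C5-C8 drops to a single bond and C6-N4 drops to a double bond. C5 has no hydrogen left in either product, and C8 keeps its one hydrogen. Reading only the drawings, the two products differ in one thing: which atom of the new ring stands next to the isopropyl-bearing carbon.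

The forecaster reasoned that the filled orbital of the alkene should be largest on C8. It reasoned that the empty orbital of the partner should be largest on C6. It thought that this match would put C6 onto C8 and leave S9 to close onto C5. The forecaster argued that a carbon-carbon bond at C5, the carbon with the isopropyl group, should be the more demanding bond to make. It reasoned that the long, soft bond from sulfur would tolerate that centre better. The forecaster expected that the path with the isopropyl-bearing carbon at sulfur would have the lower barrier.

Unless something else is named, an energy here is an electronic energy at ωB97M-V/def2-TZVP on geometries from B3LYP-D3(BJ)/def2-SVP in the gas phase, and a barrier is counted from the separated molecules. The blind forecast that the isopropyl-bearing carbon at sulfur path would have the lower barrier does not hold: the barrier in electronic energy above the separated molecules at ωB97M-V/def2-TZVP//B3LYP-D3(BJ)/def2-SVP in the gas phase on the isopropyl-bearing carbon at carbon path, 9.1 kcal/mol, and that on the isopropyl-bearing carbon at sulfur path, 9.5 kcal/mol, are about the same. Put as a gap, the barrier in electronic energy above the separated molecules at ωB97M-V/def2-TZVP//B3LYP-D3(BJ)/def2-SVP in the gas phase of the isopropyl-bearing carbon at sulfur path and that of the isopropyl-bearing carbon at carbon path lie 0.4 kcal/mol apart, which counts as about the same. The isopropyl-bearing carbon at carbon path and the isopropyl-bearing carbon at sulfur path lie too close to name a winner.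

What do the two saddle points look like? Bond orders are Wiberg bond orders in the IAO basis and charges are IAO charges, at B3LYP-D3(BJ)/def2-SVP. The transition state is early in both paths, and the two paths are about the same in the mean share of their change in bond order that the two forming bonds have made and the charge on C6, all at the transition state. How evenly do the two new bonds of each path form? The synchronicity at the transition state of the isopropyl-bearing carbon at carbon path, 0.89, is larger than that at the transition state of the isopropyl-bearing carbon at sulfur path, 0.80.

Next comes the sulfur end of the partner. The charge on S9 at the transition state of the isopropyl-bearing carbon at carbon path, -0.02 e, is more positive than that at the transition state of the isopropyl-bearing carbon at sulfur path, -0.06 e. And the two carbons of the old double bond? The pairing of C5 with C6 shows C5 with a charge of -0.02 e at the transition state of the isopropyl-bearing carbon at carbon path, and C8 with a charge of -0.13 e. The rival pairing has C5 with a charge of 0.04 e at the transition state of the isopropyl-bearing carbon at sulfur path, and C8 with a charge of -0.17 e.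

What do the two products come to against the starting molecules? The reaction energy in electronic energy between the separate, relaxed molecules of the two sides at ωB97M-V/def2-TZVP//B3LYP-D3(BJ)/def2-SVP in the gas phase on the isopropyl-bearing carbon at carbon path, -54.5 kcal/mol, and that on the isopropyl-bearing carbon at sulfur path, -53.9 kcal/mol, are about the same. One check on the two barriers remains. The barrier in electronic energy above the separated molecules at B3LYP-D3(BJ)/def2-SVP in the gas phase on the isopropyl-bearing carbon at carbon path, 4.1 kcal/mol, and that on the isopropyl-bearing carbon at sulfur path, 3.8 kcal/mol, are about the same.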